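`CC(=O)[N-:4]/[N+:1](C)=[N:7]/C.COC(=O)O[CH:2]=[CH2:8]>>COC(=O)O[C@H:2]1[N:7](C)[N:1](C)[N:4](C(C)=O)[CH2:8]1`

`C/[N:7]=[N+:1](\C)[N-:4]C(=O)C(F)(F)F.COC(=O)O[CH:2]=[CH2:8]>>COC(=O)O[C@@H:2]1[N:7](C)[N:1](C)[N:4](C(=O)C(F)(F)F)[CH2:8]1`

The two reactions drawn here belong to one class: read from left to right, each is a 1,3-dipolar cycloaddition of an azimine to an alkene.

Same in both: the alkene partner, vinyl methyl carbonate, with its methoxycarbonyloxy group on C2 and a bare methylene end at C8. Also the same is the three-nitrogen chain of the azimine, N7, N1, N4. N7 carries a methyl group and is drawn double-bonded to N1. N1 carries a methyl group and the formal plus charge. N4 carries the formal minus charge and an acyl group.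

The bond changes are shared, so I note them once. N7-C2 forms and N4-C8 forms. N7-N1 drops to a single bond, and C2-C8 drops to a single bond. No bond breaks outright.

The one thing that differs is the acyl group on N4: the acetyl member has an acetyl group there, and the trifluoroacetyl member has a trifluoroacetyl group. N4 is one of the atoms that gains a bond, so the varied group sits directly on a reacting atom. Its carbonyl carbon is bonded to N4, and the methyl or trifluoromethyl carbon is two bonds out from N4.

Each product is a five-membered triazolidine ring made of C2, N7, N1, N4 and C8, with no formal charges. N7 and N1 keep their methyl groups, N4 keeps its acyl group, C2 keeps the methoxycarbonyloxy group, and C8 is a ring methylene.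

Two barriers that lie 1.0 kcal/mol or less apart count as too close to call; the zero of both barriers is the separated molecules; the numbers compared are electronic energies in the gas phase; both levels use one set of geometries, optimised at B3LYP-D3(BJ)/def2-SVP. The members are compared by their endo transition states, and the exo ones are left out.

At B3LYP-D3(BJ)/def2-SVP, the acetyl member has a barrier of 7.0 kcal/mol and the trifluoroacetyl member one of 5.9 kcal/mol, a gap of 1.1 kcal/mol with the trifluoroacetyl member as the lower.

For the acetyl member the barrier at B3LYP-D3(BJ)/def2-TZVP is 14.7 kcal/mol, for the trifluoroacetyl member it is 14.8 kcal/mol; at 0.1 kcal/mol apart the two are too close to call.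

Set against B3LYP-D3(BJ)/def2-SVP, B3LYP-D3(BJ)/def2-TZVP moves the acetyl member's barrier by +7.7 kcal/mol and the trifluoroacetyl member's by +8.9 kcal/mol; the gap, the trifluoroacetyl member's barrier less the acetyl member's, goes from -1.1 kcal/mol to +0.1 kcal/mol: a move of 1.2 kcal/mol.

For the 189 pairs counted in this class, which 162 reactions make up, by size, the median move is 6.3 kcal/mol for a barrier and 0.7 kcal/mol for a gap, and eight gaps of ten move by 1.3 kcal/mol or less; of the 117 pairs whose gap is called at B3LYP-D3(BJ)/def2-SVP, the order at B3LYP-D3(BJ)/def2-TZVP is the same in 86, the reverse in none and too close to call in 31; this pair is among those counted.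

When a further pair of the class is taken up, carry the gap over from B3LYP-D3(BJ)/def2-SVP to B3LYP-D3(BJ)/def2-TZVP unchanged and allow 1.3 kcal/mol, which covers eight cases of ten; against a gap's 0.7 kcal/mol, a barrier's own median move is 6.3 kcal/mol: twice as much or more; the 1.3 kcal/mol comes from the spread of the gaps' moves and says nothing of the error of either level.

This pair's gap moves by 1.2 kcal/mol, within the allowance of 1.3 kcal/mol; the order of the two is called at B3LYP-D3(BJ)/def2-SVP and too close to call at B3LYP-D3(BJ)/def2-TZVP.

How often such an estimate holds was counted on some computed cases of the class; for further cases it may hold less often.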